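`CC[C:4]#[N+:2][O-:7].O=C/[CH:5]=[CH:1]/Cl>>CC[C:4]1=[N:2][O:7][C@H:5](C=O)[C@H:1]1Cl`

`CC[C:4]#[N+:2][O-:7].O=C/[CH:5]=[CH:1]/C(F)(F)F>>CC[C:4]1=[N:2][O:7][C@H:5](C=O)[C@H:1]1C(F)(F)F`

One class holds both reactions shown: taken from left to right as drawn, either one is a 1,3-dipolar cycloaddition of a nitrile oxide to an alkene.

The single change between the two: the chloro member carries a chlorine atom on C1, the trifluoromethyl member a trifluoromethyl group on that same atom. Left-hand side of each reaction: two molecules. One is the nitrile oxide, a chain of C4, N2 and O7, with an ethyl group on C4, a positive formal charge on N2 and a negative one on O7. The other is an alkene, C1 and C5 joined by a double bond, with an aldehyde group on C5. Right-hand side: one molecule, a five-membered ring of C4, N2, O7, C5 and C1 that carries no formal charges. Two bonds are new in both members: C4-C1 forms and O7-C5 forms. As drawn, no bond is gone outright. C1-C5 drops to a single bond, and C4-N2, triple on the left, is a double bond in the ring. Note for later: the changed group sits directly on C1 on both sides, on an alkene carbon at the left and on a ring carbon at the right, and C1 is an atom whose bonds change, one end of the new C4-C1 bond.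

Both reaction energies are defined alike: the difference between the separate, relaxed molecules of the two sides, with the left-hand side subtracted; lower means more negative or less positive, and a lower member is named only where the two differ by more than 1.0 kcal/mol; the same structures, optimised at B3LYP-D3(BJ)/def2-SVP, are used for both kinds of energy, and the harmonic frequencies come from that level; the four reaction energies are computed at B3LYP-D3(BJ)/def2-SVP for the gas phase; a molecule's zero-point-corrected energy takes in, beside the electronic energy, the energy that its harmonic vibrations keep at absolute zero.

In electronic energy the reaction energy of the chloro member is -38.9 kcal/mol and that of the trifluoromethyl member -42.8 kcal/mol, so that the trifluoromethyl member lies 3.9 kcal/mol lower.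

In the zero-point-corrected energy, -35.4 kcal/mol is computed as the reaction energy of the chloro member, -39.2 kcal/mol as that of the trifluoromethyl member: a difference of 3.8 kcal/mol, and the trifluoromethyl member lies lower.

The trifluoromethyl member's reaction energy less the chloro member's equals the energy of an exchange on paper, in which the trifluoromethyl member's reaction runs forwards and the chloro member's backwards.

On going from electronic energy to the zero-point-corrected energy the reaction energy of the chloro member shifts by +3.5 kcal/mol, the one of the trifluoromethyl member by +3.6 kcal/mol; the difference between the two changes by 0.1 kcal/mol, from -3.9 kcal/mol to -3.8 kcal/mol.

For 935 counted pairs from 1,017 reactions of the class, one reaction energy shifts by 3.8 kcal/mol and a pair's difference by 0.2 kcal/mol (median sizes); in eight pairs out of ten the difference changes by 0.6 kcal/mol at most; ranking is possible in electronic energy for 676 pairs: in the zero-point-corrected energy the ranking comes out the same in 644, opposite in none, too close to call in 32; this pair was itself counted for the class.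

On a further pair from this class, carry the difference in electronic energy over unchanged; eight times out of ten the difference in the zero-point-corrected energy lies within 0.6 kcal/mol of that; of the 676 ranked pairs the ranking survives in 644; for a single reaction energy the median shift is 3.8 kcal/mol: at least twice a difference's 0.2 kcal/mol; the counts compare one setting with the other and give no verdict on the harmonic treatment.

This pair: a change of 0.1 kcal/mol in the difference, within the 0.6 kcal/mol that covers eight pairs in ten; the ranking is the same both times: the trifluoromethyl member lies lower in electronic energy and in the zero-point-corrected energy.

How often such an estimate holds was counted on some computed cases of the class; for further cases it may hold less often.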